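Question: for the rearrangement `Clc1ccc([C:8]([CH2:7][CH2:1][CH:9]=[CH2:5])=[CH2:6])cc1>>Clc1ccc([C:8](=[CH2:7])[CH2:6][CH2:5][CH:9]=[CH2:1])cc1`, how high is the barrier at each of the levels applied to it, and by how much does each of the other levels differ from the level of the geometry?

Answer. One bond has to be made and one has to be broken: C5-C6 forms, and C1-C7 breaks. C5 and C6 are the two terminal methylene carbons of the reactant `Clc1ccc([C:8]([CH2:7][CH2:1][CH:9]=[CH2:5])=[CH2:6])cc1`, while C1 and C7 are the two saturated carbons of the chain that joins the two alkene units. The double bonds move along with this. C9-C1 rises to a double bond and C7-C8 rises to a double bond, whereas C5-C9 drops to a single bond and C8-C6 drops to a single bond. C8 carries the chlorophenyl group on both sides of the arrow. Written without labels, the product `C=CCCC(=C)c1ccc(Cl)cc1` is the same molecule as the reactant. At the saddle point the reacting atoms form a ring of six atoms in a chair shape. The saddle point and the minima on both sides of it were optimised at B3LYP-D3(BJ)/def2-SVP in the gas phase; each further level is a single point on those geometries.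

What does the climb to this chair cost, and how does the number depend on the level named with it? As a convention for what comes next, barriers are counted from the reactant at its lowest located minimum; unless something else is named they are given in electronic energy, in the gas phase, at B3LYP-D3(BJ)/def2-SVP. For the climb itself, on the geometries optimised at B3LYP-D3(BJ)/def2-SVP, the saddle point's and those of the minima on both sides, the barrier in electronic energy above the reactant at its lowest located minimum in the gas phase comes to 29.9 kcal/mol at B3LYP-D3(BJ)/def2-SVP, 30.4 kcal/mol at B3LYP/6-31G(d) and 35.1 kcal/mol at ωB97X-D/def2-TZVP.

What is left of the energy once the product is reached? The geometry's own level yields a reaction energy of 0.0 kcal/mol in electronic energy between the separate, relaxed molecules of the two sides at B3LYP-D3(BJ)/def2-SVP in the gas phase. The next level returns a reaction energy of 0.0 kcal/mol in electronic energy between the separate, relaxed molecules of the two sides at B3LYP/6-31G(d)//B3LYP-D3(BJ)/def2-SVP in the gas phase. The third level has a reaction energy of 0.0 kcal/mol in electronic energy between the separate, relaxed molecules of the two sides at ωB97X-D/def2-TZVP//B3LYP-D3(BJ)/def2-SVP in the gas phase.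

Now the shifts of the barrier, in the same order of levels. Set against B3LYP-D3(BJ)/def2-SVP, B3LYP/6-31G(d)//B3LYP-D3(BJ)/def2-SVP moves the barrier, counted from the reactant at its lowest located minimum, by 0.5 kcal/mol, which counts as about the same, both in electronic energy in the gas phase. Set against B3LYP-D3(BJ)/def2-SVP, ωB97X-D/def2-TZVP//B3LYP-D3(BJ)/def2-SVP raises the barrier, counted from the reactant at its lowest located minimum, by 5.2 kcal/mol, both in electronic energy in the gas phase.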